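Pair for my notes, trifluoroacetyl member then acetyl member: `C/[N:7]=[N+:8](\C)[N-:3]C(=O)C(F)(F)F.C[C:1]([N+](=O)[O-])=[CH2:4]>>C[N:7]1[N:8](C)[N:3](C(=O)C(F)(F)F)[CH2:4][C@@:1]1(C)[N+](=O)[O-]` and `CC(=O)[N-:3]/[N+:8](C)=[N:7]/C.C[C:1]([N+](=O)[O-])=[CH2:4]>>CC(=O)[N:3]1[N:8](C)[N:7](C)[C@@:1](C)([N+](=O)[O-])[CH2:4]1`

Taken from left to right as drawn, each of the two reactions is a 1,3-dipolar cycloaddition of an azimine to an alkene.

One change separates the two: N3 carries a trifluoroacetyl group in the trifluoroacetyl member and an acetyl group in the acetyl member. Swap the three fluorines on that group's end carbon for three hydrogens and one structure becomes the other. The group's carbonyl carbon is bonded directly to N3, and N3 is an atom whose bonds change, so the group sits on a reacting atom. The fluorines or hydrogens are attached to the carbon next to that carbonyl carbon.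

Left-hand side, in each member: two separate molecules. One is the azimine, a chain of N7, N8 and N3, with N7-N8 drawn double, a plus charge on N8 and a minus charge on N3. The other, identical in both members, is the alkene: C1 bears the nitro and methyl groups, and C4 is the methylene end.

Right-hand side, in each member: one molecule. It holds a five-membered ring of three nitrogens and two carbons. N7-C1 and N3-C4 are the new bonds, and they close that ring. N7-N8 drops to a single bond, and C1-C4 drops to a single bond. The formal charges on N8 and N3 are gone. The changed group still sits on N3, now a ring atom bonded to C4 and N8.

For both members the reaction energy is taken between the separate, relaxed molecules of the two sides, right-hand side less left-hand side; neither the kind of energy nor the medium changes: each number is an electronic reaction energy in the gas phase; lower means more negative or less positive, and a lower member is named only where the two differ by more than 1.0 kcal/mol; the structures of reactants and products were optimised once, at B3LYP-D3(BJ)/def2-SVP, and both levels use them.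

The trifluoroacetyl member's reaction energy at B3LYP-D3(BJ)/def2-SVP amounts to -43.0 kcal/mol, the acetyl member's to -48.9 kcal/mol; the difference comes to 5.9 kcal/mol, and the lower value belongs to the acetyl member.

At ωB97M-V/def2-TZVP the trifluoroacetyl member shows a reaction energy of -43.3 kcal/mol, the acetyl member one of -49.9 kcal/mol: the acetyl member is lower in reaction energy by 6.6 kcal/mol.

Run the acetyl member's reaction forwards and the trifluoroacetyl member's backwards, on paper: the energy of that exchange is the acetyl member's reaction energy less the trifluoroacetyl member's.

The trifluoroacetyl member's reaction energy shifts by -0.3 kcal/mol between B3LYP-D3(BJ)/def2-SVP and ωB97M-V/def2-TZVP; the acetyl member's shifts by -1.0 kcal/mol; the difference between the two changes by 0.7 kcal/mol, from -5.9 kcal/mol to -6.6 kcal/mol.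

In this class, where 300 pairs of 222 reactions are counted, the median sizes are 1.4 kcal/mol for the shift of a reaction energy and 0.8 kcal/mol for the change of a difference; in eight pairs out of ten the change stays at 1.4 kcal/mol or less; 235 pairs can be ranked at B3LYP-D3(BJ)/def2-SVP, and at ωB97M-V/def2-TZVP the ranking is unchanged in 214, reversed in none and lost, as too close, in 21; this pair was itself counted for the class.

If a pair is a new one of this class, the difference at B3LYP-D3(BJ)/def2-SVP is kept as the estimate at ωB97M-V/def2-TZVP, with 1.4 kcal/mol either way covering eight cases out of ten; the lower member stays the lower in 214 of 235 pairs that can be ranked; for a single reaction energy the median shift is 1.4 kcal/mol: above a difference's 0.8 kcal/mol, yet under twice that; agreement between the two settings is counted; the accuracy of either level is a separate matter.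

For this pair the rule is off by 0.7 kcal/mol, a miss within the 1.4 kcal/mol that covers eight pairs in ten; the acetyl member stays the lower member, at B3LYP-D3(BJ)/def2-SVP and at ωB97M-V/def2-TZVP.

How often such an estimate holds was counted on some computed cases of the class; for further cases it may hold less often.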